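How far along its path does the saddle point of this step lie, and where does that place the step among others of its class?

At the reactant end of the path, before any bond has started to change, the two molecules are still methanol, `CO`, and the imine `CC(C)=Nc1c(F)c(F)c(F)c(F)c1F`. The step as drawn is `[CH3:3][OH:5].C[C:6](C)=[N:1]c1c(F)c(F)c(F)c(F)c1F>>[CH2:3]=[O:5].C[CH:6](C)[NH:1]c1c(F)c(F)c(F)c(F)c1F`.

The step drawn here, read from left to right, is an uncatalysed transfer of two hydrogens from an alcohol to an imine.

Start with the alcohol. In methanol, the carbon C3 carries three hydrogens and the oxygen O5 carries one, and C3 and O5 are joined by a single bond. Of these hydrogens, two move: H3 on C3 and H5 on O5. The other two hydrogens stay on C3, and that carbon bears no other group.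

Now the imine. Its C6 and N1 are joined by a double bond. C6 bears two methyl groups and no hydrogen. N1 bears a pentafluorophenyl group and no hydrogen. That group is a six-membered carbon ring: one ring carbon is the point of attachment, and each of the other five carries a fluorine. Two of those fluorines therefore stand on the ring carbons directly beside the point of attachment. None of the drawn species bears a formal charge.

Which bonds must change? H3 leaves C3 and goes to C6, while H5 leaves O5 and goes to N1. The hydrogen from carbon thus ends on carbon, and the hydrogen from oxygen ends on nitrogen. So two bonds form, H3-C6 and H5-N1, and two break, H3-C3 and O5-H5. With both hydrogens gone from the alcohol's reacting atoms, C3-O5 rises to a double bond. With both hydrogens added to the imine's reacting atoms, C6-N1 drops to a single bond.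

The products can now be read off. One is formaldehyde, `[CH2:3]=[O:5]`, with its two remaining hydrogens on C3. The other is the secondary amine `C[CH:6](C)[NH:1]c1c(F)c(F)c(F)c(F)c1F`. In the amine, C6 carries the former H3 and the two methyl groups, and N1 carries the former H5 and the pentafluorophenyl group.

Energies are electronic, at B3LYP-D3(BJ)/def2-SVP in the gas phase, counted from the complex of the two partners; how far a bond has come means the share made of its change in Wiberg bond order between the path's two ends.

36.6 kcal/mol up to the saddle point, +6.3 kcal/mol from end to end of the path.

At the saddle point H3-C6 measures 1.49 Å (bond order 0.35), H5-N1 measures 1.15 Å (bond order 0.59), H3-C3 measures 1.28 Å (bond order 0.57) and O5-H5 measures 1.36 Å (bond order 0.29).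

52%: so far, on the mean, the four forming and breaking bonds have come at the saddle point; over 38 steps of the class, computed alike, the median is 52%, and the middle eight tenths run from 49% to 56%: this step lies inside that span.

Of these steps the half with a reaction energy of +2.2 kcal/mol or under has its saddle points at a median of 50%, the other half at 53%: in this class the bonds have come less far at the saddle points of the less uphill steps; this step is of the more uphill half.

Its class beside two others computed alike, in the order of their median reaction energies; each gives that median and the median of how far the bonds have come at the saddle points: a 1,3-dipolar cycloaddition of a nitrile oxide to an alkyne, 120 steps: -76.2 kcal/mol, 18%; a hetero-Diels-Alder reaction of a heterodiene with an alkene, 153 steps: -28.7 kcal/mol, 36%; this step's class, 38 steps: +2.2 kcal/mol, 52%.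

In this step's class the bonds have come within 4 points of the class's median in eight of ten or more of the steps: so much to allow for on a next step of the class; less far the less uphill that next step is.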